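Faced with `C/[C:8](N)=[C:5](/N)[CH2:7][OH:9]>>C[C:8](N)([OH:9])[C:5](N)=[CH2:7]`, the forecaster reasoned that the hydroxyl oxygen would travel across a three-carbon frame. As drawn, C7-O9 breaks, C8-O9 forms, C5-C8 drops to a single bond and C7-C5 rises to a double bond. C5 and C8 each carry an amino group, and C8 also carries a methyl group. The forecaster pictured O9 bridging that frame, with C5 at the hinge. It argued that a purely pericyclic shift would be electronically disfavoured. The transition state should then have strong ion-pair character, an allylic cation paired with a hydroxide-like oxygen. The amino groups should stabilise that cation, and the methyl group should add to the effect. That should bring the barrier well below what a bare allylic system would need, but the forecaster reasoned that separating charge would still be costly. The forecaster reasoned that both partial bonds were carbon-oxygen bonds of similar intrinsic strength, so it expected a roughly symmetric transition state. It expected the bond to the more substituted C8 to be slightly longer than the bond to C7. The forecaster concluded that the transition state would be central.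

Each of these claims needs a number. To begin with, does a saddle point connect the two structures at all? The calculation locates one with a single imaginary frequency of 378i cm-1, and the path has a single stage.

Where do the two carbon-oxygen bonds stand along the way? The breaking bond opens the path with C7-O9 measuring 1.43 Å at the reactant end of the path. Next comes C7-O9 measuring 2.33 Å at the transition state. The forecast of 2.05 Å for C7-O9 is 0.28 Å shorter than the calculated value. The forming bond closes the path with C8-O9 measuring 1.42 Å at the product end of the path. Against that stands C8-O9 measuring 2.42 Å at the transition state. The forecast of 2.15 Å for C8-O9 is 0.27 Å shorter than the calculated value.

Lengths alone leave a question open: how far has each bond come? Here the charges are IAO charges and the bond orders are of Wiberg's kind, in the IAO basis, at B3LYP-D3(BJ)/def2-SVP. The optimised structure has a C7-O9 bond order of 0.29 at the transition state and a C8-O9 bond order of 0.23. In the carbon frame there are a C5-C8 bond order of 1.23 and a C7-C5 bond order of 1.57. C7-O9 has made 70% of its change in bond order, while C8-O9 has made 23% of its change in bond order. The two forming and breaking bonds have made 46% of their change in bond order on average, with a synchronicity of 0.50 at the transition state. What does the imaginary mode stretch? Of the stretching of the two forming and breaking bonds in the imaginary mode, C7-O9 makes up 66%. As to the look of the transition state, the blind forecast that the transition state would be central holds: this is a central transition state.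

Where does the charge go? The oxygen shows O9 with a charge of -0.55 e at the reactant end of the path and then O9 with a charge of -0.84 e at the transition state. The receiving carbon shows C8 with a charge of 0.05 e at the reactant end of the path and then C8 with a charge of 0.25 e at the transition state. At the other end stand C7 with a charge of -0.03 e at the reactant end of the path and then C7 with a charge of -0.16 e at the transition state.

That leaves the energy, and every height needs a stated reference: energies are given in electronic energy at M06-2X/def2-TZVP//B3LYP-D3(BJ)/def2-SVP in the gas phase, unless something else is named, and a barrier is counted from the minimum at the reactant end of the path. What separates the two ends of the path? The step has a -8.2 kcal/mol reaction energy in electronic energy between the minima at the two ends of the path at M06-2X/def2-TZVP//B3LYP-D3(BJ)/def2-SVP in the gas phase. How high is the climb between them? With the saddle point and the minima on both sides kept as optimised at B3LYP-D3(BJ)/def2-SVP, the barrier in electronic energy above the minimum at the reactant end of the path in the gas phase comes to 58.0 kcal/mol at B3LYP-D3(BJ)/def2-SVP, 57.1 kcal/mol at ωB97M-V/def2-TZVP and 61.2 kcal/mol at M06-2X/def2-TZVP. The blind forecast of 35.0 kcal/mol for the barrier in electronic energy above the minimum at the reactant end of the path at M06-2X/def2-TZVP//B3LYP-D3(BJ)/def2-SVP in the gas phase lies 26.2 kcal/mol under the calculated value.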